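`CCOc1ccccc1-[c:2]1[n:6][n:4][n:1](C)[n:8]1>>CCOc1ccccc1[C:2]#[N+:8][N-:1]C.[N:6]#[N:4]`

`C[n:1]1[n:4][n:6][c:2](-c2ccccc2-c2ccccc2)[n:8]1>>C[N-:1][N+:8]#[C:2]c1ccccc1-c1ccccc1.[N:4]#[N:6]`

The two reactions drawn here belong to one class: read from left to right, each is a loss of dinitrogen from a 2-substituted tetrazole to a nitrile imine.

What stays the same in the ethoxy member and the phenyl member is the five-membered ring of C2, N6, N4, N1 and N8, in which C2 is the one carbon and the other four atoms are nitrogen. N1 carries a methyl group, and C2 carries a benzene ring. In both reactions C2-N6 breaks and N1-N4 breaks. N4 and N6 leave the ring as one unit, and N4-N6 is drawn as a triple bond in the dinitrogen product. No bond forms between atoms that are apart in the reactant. C2, N8 and N1 remain linked as a chain: C2-N8 is drawn as a triple bond in the nitrile imine, N8 bears a positive formal charge, and N1 bears a negative one. The one change lies on the benzene ring, on the carbon next to the ring carbon bonded to C2. The ethoxy member has an ethoxy group there, joined through its oxygen, and the phenyl member has a phenyl group there, joined through a carbon. The changed group sits on no reacting atom and next to none, three bonds away from C2. Each reaction gives dinitrogen and a nitrile imine with the methyl group on N1 and the substituted benzene ring on C2.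

All barriers here come from one level, B3LYP-D3(BJ)/def2-SVP, in the gas phase; two barriers that lie 1.0 kcal/mol or less apart count as too close to call; one set of geometries, from B3LYP-D3(BJ)/def2-SVP, serves both kinds of energy, and the harmonic frequencies come from there too; a barrier means, for both members, the height above the reactant at its lowest located minimum; for the free energies every molecule counts as an ideal gas at 1 atm and 298.15 K. For the ethoxy member the barrier in electronic energy is 42.7 kcal/mol, for the phenyl member it is 41.6 kcal/mol; the phenyl member's is the lower by 1.1 kcal/mol. In free energy one finds a barrier of 38.6 kcal/mol for the ethoxy member and of 36.9 kcal/mol for the phenyl member; the gap is 1.7 kcal/mol, and the lower barrier is the phenyl member's. The change from electronic energy to free energy moves the ethoxy member's barrier by -4.1 kcal/mol and the phenyl member's by -4.7 kcal/mol; the phenyl member's barrier less the ethoxy member's makes a gap of -1.1 kcal/mol before the change and of -1.7 kcal/mol after, a move of 0.6 kcal/mol. With 46 pairs of 46 reactions of this class counted, the same change of the kind of energy moves a barrier by 4.7 kcal/mol in the median and a pair's gap by 0.2 kcal/mol, sizes without sign; eight of ten gaps move by 0.6 kcal/mol or less; counted over the 30 pairs whose gap is called in electronic energy: the same order in free energy in 25, the other order in none, too close to call in 5; this pair is among those counted. Where a further pair of the class comes in, the gap in electronic energy stands for the gap in free energy, give or take 0.6 kcal/mol in eight cases of ten; against a gap's 0.2 kcal/mol, a barrier's own median move is 4.7 kcal/mol: twice as much or more; these numbers leave aside how near the harmonic treatment comes to the truth. Here the gap moves by 0.6 kcal/mol and so lies within the 0.6 kcal/mol that eight of ten keep; the phenyl member has the lower barrier in electronic energy and in free energy alike: the order holds.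

How often such an estimate holds was counted on some computed cases of the class; for further cases it may hold less often.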